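A: Begin at the reactant end of the path, with the reaction as drawn: `C/[N:1]=[C:3](\c1ccc(-c2ccncc2)cc1)[N:9]=[N+:7]=[N-:2]>>C[n:1]1[c:3](-c2ccc(-c3ccncc3)cc2)[n:9][n:7][n:2]1`.

B: What is bonded to what in the reactant?

A: C3 carries three neighbours: a benzene ring with a pyridine ring at its para position, N1 through a double bond, and N9 through a single bond. N1 bears the methyl group. N9, N7 and N2 make up the azide chain, with a formal plus charge on N7 and a formal minus charge on N2.

B: And the product side?

A: The product holds a five-membered ring with four nitrogens and one carbon. Its members run N1, C3, N9, N7, N2 and back to N1. N9, N7 and N2 come from the azide chain; C3 and N1 come from the carbon-nitrogen double bond. The methyl group stays on N1, and the benzene ring stays on C3.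

As drawn, from left to right, this step is an azide-tetrazole ring closure.

B: Which bonds change on the way?

A: N1-N2 forms and closes the ring. Bond orders are Wiberg bond orders in the IAO basis and charges are IAO charges. In the calculation the order of C3-N9 goes up, and the orders of N1-C3 and N7-N2 go down.

B: Then we follow the path from the reactant end. Which energies do we use?

A: Energies are given in electronic energy at B3LYP-D3(BJ)/def2-SVP in the gas phase, unless something else is named, and a barrier is counted from the minimum at the reactant end of the path.

B: Where does the transition state lie?

A: The transition state lies at 32% of the stretch of the path in which the bonds change. Judged by how far the bond changes have come, the transition state is early.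

B: What do N1 and N2 show at that point?

A: 32% into the stretch of the path in which the bonds change, the electronic energy at B3LYP-D3(BJ)/def2-SVP in the gas phase stands at 13.0 kcal/mol above the minimum at the reactant end of the path; N1-N2 is 2.19 Å long (bond order 0.32).

B: How high is the barrier, then?

A: The calculation gives a barrier of 13.0 kcal/mol in electronic energy above the minimum at the reactant end of the path at B3LYP-D3(BJ)/def2-SVP in the gas phase. Beside it stands a barrier of 13.9 kcal/mol in electronic energy above the minimum at the reactant end of the path at ωB97M-V/def2-TZVP//B3LYP-D3(BJ)/def2-SVP in the gas phase.

B: In how many stages does the path run?

A: The path runs in one stage.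

B: Where along the stretch does N1-N2 reach the midpoint of its change?

A: N1-N2 is half changed at 59% of the stretch of the path in which the bonds change.

B: And what do N1 and N2 show near the close of that stretch?

A: 96% into the stretch of the path in which the bonds change, the electronic energy at B3LYP-D3(BJ)/def2-SVP in the gas phase stands at 11.2 kcal/mol below the minimum at the reactant end of the path; N1-N2 is 1.46 Å long (bond order 1.11). At 96% of that stretch the path is not yet at its end: the energy there lies 6.8 kcal/mol above the minimum at the product end of the path. The step comes with a -18.0 kcal/mol reaction energy in electronic energy between the minima at the two ends of the path at B3LYP-D3(BJ)/def2-SVP in the gas phase.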